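I start with what is drawn. The methyl member is `C[C:3](=[CH2:2])/[CH:5]=[CH:7]/C`, the amino member is `C[C:3](=[CH2:2])/[CH:5]=[CH:7]/N`. Both are open chains of four reacting carbons, C2, C3, C5 and C7. C3 carries a methyl group in both. The one change sits on C7: a methyl group there, or an amino group. C7 is an atom that takes on a new bond, so the change stands directly on a reacting atom.

What must happen? C7-C2 forms and a four-membered ring closes. C3-C2 drops to a single bond. C3-C5 rises to a double bond. C5-C7 drops to a single bond. The whole step for the methyl member is `C[C:3](=[CH2:2])/[CH:5]=[CH:7]/C>>C[C:3]1=[CH:5][CH:7](C)[CH2:2]1`.

Now the expectation from the structures alone. The forecaster reasoned that the nitrogen lone pair on C7 would be conjugated with the open chain and would stabilise the starting point. It reasoned that this overlap would be switched off step by step as C7 turns tetrahedral, so the saddle point should keep only part of it. The methyl group was thought to interact weakly with the chain, so it should give up next to nothing on the way. The forecaster expected the methyl member to have the lower barrier, and it expected a gap between the two barriers, with the amino member above.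

I fix the convention: the level is ωB97M-V/def2-TZVP//B3LYP-D3(BJ)/def2-SVP in the gas phase and the energies are given in electronic energy, unless something else is named; a barrier is counted from the minimum at the reactant end of the path. On which member lies below: the blind forecast that the methyl member would have the lower barrier does not hold: the barrier in electronic energy above the minimum at the reactant end of the path at ωB97M-V/def2-TZVP//B3LYP-D3(BJ)/def2-SVP in the gas phase for the methyl member, 42.8 kcal/mol, is higher than that for the amino member, 36.1 kcal/mol. As for the size of the difference, the blind forecast of 3.0 kcal/mol for the gap by which the methyl member would lie below the other, both barriers taken in electronic energy above the minimum at the reactant end of the path at ωB97M-V/def2-TZVP//B3LYP-D3(BJ)/def2-SVP in the gas phase, came out 9.7 kcal/mol too large. From one member to the other, the barrier in electronic energy above the minimum at the reactant end of the path at ωB97M-V/def2-TZVP//B3LYP-D3(BJ)/def2-SVP in the gas phase of the amino member lies 6.7 kcal/mol below that of the methyl member.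

Next I look at each saddle point. The reacting atoms form a ring of four atoms in both. Where does the saddle point sit on the path? In the calculation, the transition state is central in both members.

Before any bond order or charge, a word on definitions: by bond order is meant the Wiberg bond order in the IAO basis, by charge the IAO charge, at B3LYP-D3(BJ)/def2-SVP. The changed group stands on C7. The bond to ask about is C7-C2. For that bond, the share of its change in bond order that C7-C2 has made at the transition state of the methyl member, 57%, and that at the transition state of the amino member, 52%, are about the same.

Then the charges. I take the substituted carbon, where the charge on C7 at the transition state of the amino member, 0.02 e, is more positive than that at the transition state of the methyl member, -0.08 e. I move to the other end of the new bond, where the charge on C2 at the transition state of the methyl member, -0.29 e, is more positive than that at the transition state of the amino member, -0.37 e.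

Where does each step end? At the product side, the reaction energy in electronic energy between the minima at the two ends of the path at ωB97M-V/def2-TZVP//B3LYP-D3(BJ)/def2-SVP in the gas phase for the methyl member, 5.9 kcal/mol, is lower than that for the amino member, 9.9 kcal/mol.

Which charge on C2 goes with the lower barrier here?

In this pair the lower barrier in electronic energy above the minimum at the reactant end of the path at ωB97M-V/def2-TZVP//B3LYP-D3(BJ)/def2-SVP in the gas phase goes with the more negative charge on C2 at the transition state.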